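Question: for the step `COc1cccc([N+:6]([BH3-:8])=[C:9](C)C)c1>>COc1cccc([N:6]([BH2:8])[CH:9](C)C)c1`, how high is the barrier, how long are the two changing bonds at the transition state, and where on the path does that transition state lie?

The forecaster had the structures, the bonds that change, the level, the medium and the question before it, and it had no number of the calculation. On the left, N6 carries three groups: an aryl ring with a methoxy group meta to the nitrogen, the boron B8, and C9 by a double bond. C9 bears two methyl groups, and B8 bears three hydrogens, one of them H8. N6 has a formal positive charge and B8 a formal negative charge. On the right, both formal charges are gone, B8 keeps two hydrogens, and C9 carries the former H8 beside its two methyl groups. So H8-C9 forms, B8-H8 breaks, and C9-N6 drops to a single bond.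

The step drawn here, read from left to right, is a hydride shift from boron to carbon in the Lewis adduct of a borane and an imine.

The step starts from the Lewis adduct of the borane and the imine, and the B-N bond stays; this calculation treats that adduct alone, in the gas phase.

The forecaster reasoned that the two methyl groups would stabilise the positive charge and make C9 somewhat less electrophilic. It expected the aryl ring to spread some of that charge and raise the barrier slightly. It judged the meta methoxy group to have only a mild inductive influence. The forecaster argued that H8 would be held next to its target carbon, and that the boron-hydrogen bond would be willing to give. It judged the barrier from these opposing effects. The transition state should have B8-H8 stretched but unbroken. The forecaster reasoned that the cyclic arrangement would force H8 to sit between the two heavy atoms, and it expected H8-C9 to be well on its way to forming. The forecaster concluded that this cyclic constraint would make the transition state central.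

Now the height of the barrier. Unless something else is named, an energy here is a free energy (harmonic, 1 M) at ωB97M-V/def2-TZVP on geometries from B3LYP-D3(BJ)/def2-SVP in the gas phase, and a barrier is counted from the reactant at its lowest located minimum. The calculation gives a barrier of 25.9 kcal/mol in free energy (harmonic, 1 M) above the reactant at its lowest located minimum at ωB97M-V/def2-TZVP//B3LYP-D3(BJ)/def2-SVP in the gas phase. The blind forecast of 22.0 kcal/mol for the barrier in free energy (harmonic, 1 M) above the reactant at its lowest located minimum at ωB97M-V/def2-TZVP//B3LYP-D3(BJ)/def2-SVP in the gas phase came out 3.9 kcal/mol too low. Across the step the same calculation arrives at a reaction energy in free energy (harmonic, 1 M) between the separate, relaxed molecules of the two sides at ωB97M-V/def2-TZVP//B3LYP-D3(BJ)/def2-SVP in the gas phase that comes to -20.6 kcal/mol.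

Next comes the geometry, taken one bond at a time. The carbon side of H8 is the bond that forms, and the optimised structures have H8-C9 measuring 1.10 Å at the product end of the path and H8-C9 measuring 1.94 Å at the transition state. The forecast of 1.50 Å for H8-C9 came out 0.44 Å too short. The boron side of H8 is the bond that breaks, and here the path has B8-H8 measuring 1.23 Å at the reactant end of the path and B8-H8 measuring 1.26 Å at the transition state. The forecast of 1.38 Å for B8-H8 came out 0.12 Å too long.

The motion that crosses the saddle point carries a single imaginary frequency of 317i cm-1. Of the stretching of the two forming and breaking bonds in the imaginary mode, H8-C9 makes up 99%, and of the stretching of the two forming and breaking bonds in the imaginary mode, B8-H8 makes up 1%. The path runs in two stages through a single transition state, with no minimum between them.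

Charges and bond orders come next. By bond order is meant the Wiberg bond order in the IAO basis, by charge the IAO charge, at B3LYP-D3(BJ)/def2-SVP. For the migrating hydrogen, the structures have H8 with a charge of -0.03 e at the reactant end of the path and H8 with a charge of 0.01 e at the transition state. For the boron it departs from, the pair is B8 with a charge of -0.37 e at the reactant end of the path and B8 with a charge of -0.28 e at the transition state.

Where the transition state lies on the path is the remaining question. The optimised structure has an H8-C9 bond order of 0.10 and a B8-H8 bond order of 0.80. Around N6 it has a C9-N6 bond order of 1.36 and a B8-N6 bond order of 0.71. H8-C9 has covered 9% of the way to its product bond order, and B8-H8 has covered 16% of the way to its product bond order. The two forming and breaking bonds have made 12% of their change in bond order on average. The blind forecast that the transition state would be central does not hold: the saddle point is early.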